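The question is which bonds change in `COC[C@:5]1(C)[CH:1]=[CH:7][CH2:9]1>>COC/[C:5](C)=[CH:1]\[CH:7]=[CH2:9]` and how high the barrier of this step is.

C5-C9 breaks, C5-C1 rises to a double bond, C7-C9 rises to a double bond, and C1-C7 drops to a single bond. No bond forms between atoms that start apart: all four of these atom pairs are bonded in the reactant. The structure `COC[C@:5]1(C)[CH:1]=[CH:7][CH2:9]1` is a cyclobutene, a four-membered carbon ring with one double bond. Reading round the ring, C5 is the quaternary carbon, C1 and C7 are the two alkene carbons, each with one hydrogen, and C9 is the methylene carbon joined to C5 and C7. C5 carries a methyl group and a methoxymethyl group, and it is a stereocentre as drawn. C5-C9 is the ring bond opposite the double bond.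

Two electron pairs account for the whole change. C5-C9 breaks, and its electron pair goes to the region between C7 and C9, where C7-C9 rises to a double bond. The pair of the ring double bond goes to the region between C5 and C1: C1-C7 drops to a single bond, and C5-C1 rises to a double bond. So the step is an electrocyclic ring opening, and the four ring carbons become an open chain.

The product `[CH2:9]=[CH:7]/[CH:1]=[C:5](/C)COC` is a conjugated diene with the chain C5, C1, C7, C9. C9 ends as a terminal methylene group, and C5 bears the methyl and methoxymethyl groups at the other end of the diene. C5 is an alkene carbon in the product, and the stereocentre of the reactant is gone. As drawn, the methoxymethyl group is cis to C7 across the C5-C1 double bond, and the methyl group is cis to the hydrogen on C1.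

Energies are electronic, at B3LYP-D3(BJ)/def2-SVP; the barrier is counted from the minimum at the reactant end of the path; each number in a solvent rests on single points at the gas-phase geometries and is set against the gas phase; 0.5 kcal/mol or less counts as about the same. The calculation gives the ring opening a barrier of 32.7 kcal/mol in the gas phase. With the conductor-like model, acetonitrile raises the barrier by 0.2 kcal/mol; toluene raises it by 0.1 kcal/mol: both count as about the same as in the gas phase. With SMD, acetonitrile raises the barrier by 0.7 kcal/mol; toluene raises it by 0.6 kcal/mol. Which of the two continuum models is used, the conductor-like one or SMD, moves the barrier by no more than 0.5 kcal/mol for either solvent. The charges are IAO charges. The labelled atoms are C5, the quaternary ring carbon; C1 and C7, the two carbons of the ring double bond; and C9, the ring methylene carbon: at them C5-C9 breaks, C5-C1 rises to a double bond, C7-C9 rises to a double bond and C1-C7 drops to a single bond. The labelled atoms bear about as much charge, whatever its sign, at the transition state as at the reactant end of the path. In every 100 steps computed alike whose labelled atoms bear about as much charge, signs aside, at the transition state, acetonitrile in the conductor-like model lowers the barrier in 51, raises it in 16 and leaves it about the same in 33: this step belongs to the 33 with about the same barrier; in SMD acetonitrile raises this step's barrier.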